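`C[C:7](=[C:9](\C)N)/[C:3](N)=[CH:8]\C`

Which of C9-C8, C3-C8, C3-C7 and C7-C9 has to be made, and which have to change their order, in `C[C:7](=[C:9](\C)N)/[C:3](N)=[CH:8]\C>>C[C:7]1=[C:3](N)[CH:8](C)[C:9]1(C)N`?

The steps classed with this one are steps that start from one molecule, taken from a public data set and computed anew; they share one pattern of bonds with it: a carbon-carbon bond forms, a carbon-carbon single bond becomes a double bond and two carbon-carbon double bonds become single bonds. Membership goes by the changing bonds and by which of them share an atom, not by what else the molecule bears; the largest member has 10 non-hydrogen atoms.

What is the reactant? It is an open chain of four carbons, C9, C7, C3 and C8, drawn as a diene: C7-C9 and C3-C8 are double bonds, and C3-C7 is the single bond that links them.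

What sits on those carbons? C9 bears a methyl group and an amino group, C7 a methyl group, C3 an amino group, and C8 a methyl group and a hydrogen. C9 and C8 are the two ends of the chain.

Which bond does what? C9-C8 forms, a new bond. C3-C8 drops to a single bond, C7-C9 drops to a single bond, and C3-C7 rises to a double bond. No atom enters or leaves the molecule.

What is new in the product? It holds a ring of four carbons, a cyclobutene. C9 and C8 are now saturated ring carbons, each with four single bonds, and the one double bond left in the molecule lies between C3 and C7.

Electronic energies in the gas phase, barriers from the minimum at the reactant end of the path; both levels on geometries from B3LYP-D3(BJ)/def2-SVP.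

This step's barrier is 46.0 kcal/mol at B3LYP/def2-SVP and 45.6 kcal/mol at B3LYP-D3(BJ)/def2-SVP: it moves by -0.4 kcal/mol. Its class, 388 steps computed alike, has a median of -0.5 kcal/mol for that change, with eight of ten from -1.2 kcal/mol to +0.1 kcal/mol: this step lies inside that span. The class's median move is small, -0.5 kcal/mol, so it is the allowance that counts; what carries over to a next step computed alike is the barrier at B3LYP/def2-SVP plus the class's median, with an allowance of 0.7 kcal/mol, as an estimate of the barrier at B3LYP-D3(BJ)/def2-SVP: it held in eight of ten or more of these steps. This step's own barriers, 46.0 kcal/mol at B3LYP/def2-SVP and 45.6 kcal/mol at B3LYP-D3(BJ)/def2-SVP, differ by 0.4 kcal/mol; with the median added the sum reads 45.5 kcal/mol and misses by 0.1 kcal/mol: within the allowance. This step is itself among the 388 steps counted.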